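What has to be known about `n1[nH]c(n[c:1]1[O-:3])-c1ccccc1Nc1cc(ccc1)C(F)(F)F.C[CH2:2][Br:4]>>c1(C(F)(F)F)cccc(Nc2ccccc2-c2[nH]n[c:1]([O:3][CH2:2]C)n2)c1.[Br-:4]`? The forecaster reasoned that O3 would attack C2 and push out bromide. What happens here is a displacement of halide from an alkyl halide by an aryloxide. The structures fix this much: O3 carries the negative charge of the substrate and is bonded to C1, and C2 is the carbon of the bromoethane that bears Br4. In the drawing O3-C2 forms and C2-Br4 breaks.

How high should the barrier be? The forecaster reasoned that the negative charge would be spread over O3, C1 and the ring nitrogens. It thought the ring and the aryl group with its trifluoromethyl group would stabilise the anion further. Attack through oxygen would have to localise that charge, so the nucleophile should be weaker than a simple alkoxide. The forecaster assumed that the two partners would begin bound to each other. It reasoned that giving up part of that binding would add to the barrier. The forecaster argued that bromide would be a good leaving group and that this would help.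

And the two changing bonds? The forecaster reasoned that a stabilised anion would make the reaction only mildly exothermic. It expected C2-Br4 to be stretched at the saddle point. It expected O3-C2 to stay well above its final length but to be fairly advanced for a delocalised oxygen nucleophile.

Energies and geometries rest on OrbMol v2, a neural network potential. Barriers start from the partners' complex, in gas-phase electronic energy, except where stated. How high is the climb? The computation finds a barrier of 11.4 kcal/mol; the blind guess of 17.0 kcal/mol for the barrier lay 5.6 kcal/mol too high. The path was traced from a single starting conformer.

What does the saddle point look like? The optimised structure shows an angle O3-C2-Br4 of 165° in the transition structure. What can be said of the bonds there? GFN2-xTB yielded charges and Wiberg bond orders. The saddle point has O3-C2 with a bond order of 0.30 in the transition structure and C2-Br4 with a bond order of 0.54. The bond from O3 into the ring is worth a look too: the transition state has O3-C1 with a bond order of 1.36. Next, the partners: the substrate has given up charge at the saddle point, and the bromoethane has taken up charge at the saddle point.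

How far has C2-Br4 stretched? The reactant side has C2-Br4 at 1.99 Å at the path's start. The saddle point has a C2-Br4 distance of 2.43 Å in the transition state; the forecast of 2.38 Å for C2-Br4 was 0.05 Å too short.

And O3-C2? The product side has O3-C2 at 1.46 Å at the path's product end. The transition state has O3-C2 measuring 2.09 Å at the saddle; the forecast of 2.02 Å for O3-C2 ended up 0.07 Å too short. The potential imitates ωB97M-V with def2-TZVPD.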